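In `Clc1cccc(/[CH:4]=[S+:6]/[O-:7])c1.C[C:1]#[C:9]C=O>>C[C:1]1=[C:9](C=O)[C@@H:4](c2cccc(Cl)c2)[S:6][O:7]1`, the bonds to be made are C4-C9 and O7-C1. The bonds C4-S6, C9-C1 and O7-S6 keep their atoms joined, and no bond has to be broken outright.

As drawn, from left to right, this step is a 1,3-dipolar cycloaddition of a sulfine (a thiocarbonyl oxide) to an alkyne.

The sulfine `[O-:7]/[S+:6]=[CH:4]/c1cccc(Cl)c1` is built on a chain of three atoms, C4, S6 and O7. C4 carries one hydrogen and a phenyl ring with a chlorine at its meta position, and a double bond joins it to S6. S6 carries a formal positive charge and is joined by a single bond to O7, which carries a formal negative charge. The molecule as a whole is neutral. The alkyne `C[C:1]#[C:9]C=O` offers two reacting atoms, C1 and C9, joined by a triple bond. C1 carries a methyl group and C9 carries a formyl group, and the formyl group appears in the product as drawn in the reactant.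

The two ends of the sulfine chain meet the two alkyne carbons: C4 bonds to C9, the carbon with the formyl group, and O7 bonds to C1, the carbon with the methyl group. C4-S6 drops to a single bond. C9-C1 drops to a double bond. O7-S6 is drawn as a single bond on both sides of the arrow, and the formal charges on S6 and O7 are absent from the product as drawn.

The product `C[C:1]1=[C:9](C=O)[C@@H:4](c2cccc(Cl)c2)[S:6][O:7]1` holds a new ring, closed through C1, C9, C4, S6 and O7, with the double bond C9-C1 inside it. C1 now bears the methyl group and O7, and C9 bears the formyl group and C4. C4 bears its hydrogen, its chlorinated phenyl ring, C9 and S6, and it is a stereocentre, drawn with one defined configuration. S6 and O7 are each bonded to two ring atoms alone.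

B3LYP-D3(BJ)/def2-SVP for energies, geometries and harmonic frequencies alike, ideal gases at 298.15 K and 1 atm each; in this class two molecules meet at the saddle point, and barriers count from the separated molecules. From electronic to Gibbs free energy a barrier adds three changes: zero-point energy, thermal enthalpy, and entropy times minus the temperature. In electronic energy 5.3 kcal/mol, in free energy 20.8 kcal/mol: this reaction's correction comes to +15.5 kcal/mol. Two molecules become one unit at the saddle point, so free motion turns into vibration: the entropy term alone comes to +15.0 kcal/mol. In the 615 reactions counted for this class the median correction is +13.8 kcal/mol, four in five from +12.6 kcal/mol to +15.3 kcal/mol; here it lies over that range. Among these reactions a correction of +13.8 kcal/mol brought the electronic barrier to the one in free energy, within a margin of 1.5 kcal/mol, in at least four cases in five. This reaction's own sum, 19.1 kcal/mol, misses the computed 20.8 kcal/mol by 1.7 kcal/mol: outside the margin. Oxidised sulfur needs a larger basis than def2-SVP. With the geometries unchanged, a better level, ωB97M-V/def2-TZVP, gives this step an electronic barrier of 15.1 kcal/mol.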